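How does `[O-][N+]#CBr` add to `C/C=C/C(F)(F)F`, and which way round does the new ring close?

Let us start with what the two ways round have in common, and go slowly through the atoms. In `Br[C:3]#[N+:6][O-:1]` there is a chain of three atoms, C3, N6 and O1, with bromine on C3, a formal plus charge on N6 and a formal minus charge on O1. In `C/[CH:7]=[CH:9]/C(F)(F)F` there is a double bond between C7 and C9. C7 carries a methyl group and C9 a trifluoromethyl group, and each of the two holds one hydrogen. Whichever way round the molecules meet, the two ends of the chain, C3 and O1, each take a new bond to one carbon of that double bond. Two bonds form, one carbon-carbon and one carbon-oxygen, and a ring of five atoms closes, made of C3, N6, O1, C7 and C9. C7-C9 drops to a single bond. C3-N6, drawn as a triple bond in the starting molecule, is drawn as a double bond in the ring, and the bromine stays on C3.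

The fork lies in which end meets which carbon. Try it with a pencil. On path 1, the new bonds are C3-C7 and O1-C9: `Br[C:3]#[N+:6][O-:1].C/[CH:7]=[CH:9]/C(F)(F)F>>C[C@H:7]1[C:3](Br)=[N:6][O:1][C@@H:9]1C(F)(F)F`. In that product, O1 is bonded to the carbon with the trifluoromethyl group, and C3 to the carbon with the methyl group. On path 2, the new bonds are C3-C9 and O1-C7: `Br[C:3]#[N+:6][O-:1].C/[CH:7]=[CH:9]/C(F)(F)F>>C[C@H:7]1[O:1][N:6]=[C:3](Br)[C@@H:9]1C(F)(F)F`. In this product, O1 is bonded to the carbon with the methyl group, and C3 to the carbon with the trifluoromethyl group.

Three questions are now open. How far has each path come at its transition state? How high is each barrier? And how evenly have the two new bonds come along at each transition state?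

Take the saddle points to begin with. In each of them the reacting atoms form a ring of five atoms. For what follows on bonds and atoms, the charges are IAO charges and the bond orders are of Wiberg's kind, in the IAO basis, at B3LYP-D3(BJ)/def2-SVP. As for position along the path, the transition state is early in both paths. Setting the two side by side, the two paths are about the same in the mean share of their change in bond order that the two forming bonds have made, the charge on C3 and the charge on O1, all at the transition state.

Now for the heights. The level is ωB97M-V/def2-TZVP//B3LYP-D3(BJ)/def2-SVP in the gas phase, the energies are given in electronic energy and a barrier is counted from the separated molecules, unless something else is named. With that settled, going from path 2 to path 1 raises the barrier in electronic energy above the separated molecules at ωB97M-V/def2-TZVP//B3LYP-D3(BJ)/def2-SVP in the gas phase by 1.5 kcal/mol, from 10.2 kcal/mol to 11.7 kcal/mol. On these barriers, path 2 is favoured over path 1, of the paths computed.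

What of the far end of each path, the two ring products? The reaction energy in electronic energy between the separate, relaxed molecules of the two sides at ωB97M-V/def2-TZVP//B3LYP-D3(BJ)/def2-SVP in the gas phase on path 2, -56.5 kcal/mol, and that on path 1, -56.3 kcal/mol, are about the same.

Back to the saddle points, with the third question: how evenly have the two new bonds come along? The synchronicity at the transition state of path 1, 0.86, is smaller than that at the transition state of path 2, 0.94.

The charges on the two carbons of the former double bond are worth reading as well. For path 1, C7 is the partner of C3, and C9 is the partner of O1. The calculation has C7 with a charge of -0.11 e at the transition state of path 1 and C9 with a charge of -0.18 e. For path 2 the partners swap, with C9 meeting C3 and C7 meeting O1. There the optimised structure has C9 with a charge of -0.23 e at the transition state of path 2 and C7 with a charge of -0.06 e.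

There is a second pair of barriers to set beside the ones above, and in it the barrier in electronic energy above the separated molecules at B3LYP-D3(BJ)/def2-SVP in the gas phase on path 1, 6.7 kcal/mol, is higher than that on path 2, 5.4 kcal/mol.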